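In `C1CN(CC[N:7]1C[C@H]1C[C@@]1(c1ccccc1)C(OC)=O)c1ncccc1.[Cl:9][CH2:2]C(=O)NC>>C1N(CC[N+:7]([CH2:2]C(NC)=O)(C[C@@H]2[C@@](C(OC)=O)(c3ccccc3)C2)C1)c1ncccc1.[Cl-:9]`, N7 is a tertiary nitrogen of a piperazine ring, bonded to two ring carbons and to a methylene arm on a cyclopropane. The cyclopropane carbon next to that arm bears one hydrogen, and its neighbour in the ring bears the methyl ester and a phenyl group. The other piperazine nitrogen carries a pyridine ring. C2 is a methylene carbon bonded to Cl9 and to the carbonyl carbon of an N-methyl amide. N7-C2 forms and C2-Cl9 breaks, which gives a cation with a positive formal charge on N7, along with chloride. In kind, the step is a halide displacement at carbon by a tertiary amine.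

The forecaster reasoned that two neutral partners would become a separating ion pair with nothing to stabilize the growing charges. The forecaster argued that the amide carbonyl should activate C2 and that the amide hydrogen could lean toward the departing chloride. The arm on N7 should hinder that nitrogen somewhat. The forecaster judged N7 a good donor, and it thought the lone pair of the other ring nitrogen delocalized into the pyridine ring. The forecaster judged the barrier by balancing the penalty for charge separation against these aids. The forecaster expected a carbon-chlorine bond stretched beyond its normal length and a forming nitrogen-carbon bond longer than its final value.

The saddle point shows 2.03 Å for N7-C2 and 2.34 Å for C2-Cl9 at the saddle point. The guess of 2.01 Å for N7-C2 lay 0.02 Å too short. The guess of 2.36 Å for C2-Cl9 turned out 0.02 Å too long. The outer pictures supply the reference distances, with C2-Cl9 of length 1.79 Å in the path's first minimum and an N7-C2 distance of 1.50 Å at the end of the path.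

Wiberg bond orders and charges were computed with GFN2-xTB. The transition state carries an N7-C2 bond order of 0.37 at the transition state and a C2-Cl9 bond order of 0.49. Which partner gives electrons there? The substrate has given up charge at the saddle point, and the chloroacetamide has taken up charge at the saddle point.

How high is the climb? Barriers start from the complex of both partners, as gas-phase free energy (low modes after Grimme, 1 atm and 298 K), unless said otherwise. Energies and structures were taken from a neural network potential named OrbMol v2. The calculation finds a barrier of 34.6 kcal/mol. The blind forecast of 24.0 kcal/mol for the barrier came out 10.6 kcal/mol too low. One initial conformer stands behind the barrier. The potential was trained to match ωB97M-V/def2-TZVPD.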